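The bonds to be made and broken are named by the atom labels of this reaction: `C[CH2:9][N:8]1C[C@H:1]1C>>C[CH-:9][N+:8]1=[C:1](C)C1.[H][H]`. The bonds that change in this step: a hydrogen-hydrogen bond forms, two carbon-hydrogen bonds break and a carbon-nitrogen single bond becomes a double bond; the members of its class, steps that start from one molecule, drawn from two public data sets and recomputed here, share this pattern. In the steps of one class the same bonds change and the same ones share an atom; the members have at most 7 non-hydrogen atoms.

H9-H1 is the one bond to be made, and C9-H9 and C1-H1 are the two bonds to be broken. The reactant, `C[CH2:9][N:8]1C[C@H:1]1C`, is a neutral molecule built on a three-membered ring of N8, C1 and one methylene carbon. N8 is a tertiary amine nitrogen, and its third substituent is an ethyl group attached through C9. C9 is the methylene carbon of that ethyl group and carries H9, a second hydrogen and a methyl group. C1 is a ring carbon and a stereocentre, and it carries H1 and a methyl group. The two departing hydrogens stand on different carbons, C9 and C1, and both carbons are bonded to N8. The reacting atoms make up the chain H9, C9, N8, C1, H1, and the new bond joins its two ends as the molecule `[H][H]`. The other product, `C[CH-:9][N+:8]1=[C:1](C)C1`, has a double bond in the ring between N8 and C1, a positive formal charge on N8 and a negative formal charge on C9, which now bears one hydrogen and the methyl group.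

In this class one molecule passes through the saddle point; its barriers here are measured from the minimum at the reactant end of the path, at B3LYP-D3(BJ)/def2-SVP, gas phase, on that level's own geometries and harmonic frequencies. Zero-point energy is what a molecule's vibrations keep at absolute zero; a barrier takes in its change from starting point to saddle point. In electronic energy the barrier is 79.6 kcal/mol, with zero-point energy 73.4 kcal/mol: this step's correction comes to -6.2 kcal/mol. 40 steps of the class are counted: their median correction is -6.0 kcal/mol, and four of five run from -6.4 kcal/mol to -5.3 kcal/mol; this step's correction lies inside that range. With 6.0 kcal/mol taken off, the electronic barrier met the barrier with zero-point energy within 0.7 kcal/mol in at least four of five counted steps; the same serves for a further step of the class. What the median correction gives here, 73.6 kcal/mol, misses the computed 73.4 kcal/mol by 0.2 kcal/mol: inside the margin.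

How often such an estimate holds was counted on some computed cases of the class; for further cases it may hold less often.

On the same geometries the more reliable ωB97M-V/def2-TZVP gives this step an electronic barrier of 89.1 kcal/mol.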